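In `[CH:3]#[N+:5][N-:6]c1ccccc1` a phenyl group sits on N6, which carries a formal negative charge. N5 stands between N6 and C3 with a formal positive charge, and C3 bears a single hydrogen. In `[CH2:1]=[CH:9]OC` a methoxy group sits on C9, and C1 is a bare methylene end. For this partner the whole step is drawn as `c1ccc([N-:6][N+:5]#[CH:3])cc1.CO[CH:9]=[CH2:1]>>CO[C@@H:9]1[CH:3]=[N:5][N:6](c2ccccc2)[CH2:1]1`.

Two bonds form, C3-C9 and N6-C1, and the reacting atoms make a ring of five atoms at the transition state. C9-C1 drops to a single bond, and C3-N5 drops from a triple to a double bond. The group on C9 stays on that atom, which ends up in the ring between C3 and C1.

What differs from member to member? All five keep the phenyl-bearing partner and change the group on C9, right on a reacting atom. Three groups join C9 through an atom other than carbon: oxygen in the methoxy member, selenium in the methylseleno member, nitrogen in the nitro member. Two join it through carbon. In the methyl member that carbon ends the group, and in the cyanomethyl member it is a methylene carbon bearing the cyano group.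

What should each group do to the barrier? The forecaster reasoned that the nitro group would lower the empty orbital of the alkene strongly and would give the lowest barrier. The methylseleno group should stabilise developing charge at C9 through its diffuse lone pairs and should come second. The cyanomethyl group should come third, with inductive withdrawal through its methylene. The methyl group should come fourth and would offer no stabilisation. The forecaster judged that the methoxy group would raise the alkene orbitals and would mismatch the polarities at C9; that pairing should give the highest barrier of the five.

How high is each barrier? What follows is electronic energy at ωB97M-V/def2-TZVP on geometries from B3LYP-D3(BJ)/def2-SVP in the gas phase, with each barrier counted from the separated molecules, wherever nothing else is named. On the height of each climb, the blind forecast that the barriers would rise in the order the nitro member, the methylseleno member, the cyanomethyl member, the methyl member and the methoxy member does not hold: in rising order of the barrier in electronic energy above the separated molecules at ωB97M-V/def2-TZVP//B3LYP-D3(BJ)/def2-SVP in the gas phase: the nitro member, 1.8 kcal/mol; the cyanomethyl member, 5.7 kcal/mol; the methylseleno member, 7.8 kcal/mol, and the methyl member, 8.2 kcal/mol, about the same; the methoxy member, 10.8 kcal/mol. The series spans a range of 9.0 kcal/mol between the lowest and the highest value of the barrier in electronic energy above the separated molecules at ωB97M-V/def2-TZVP//B3LYP-D3(BJ)/def2-SVP in the gas phase in the series.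

Now the reaction energies. In rising order of the reaction energy in electronic energy between the separate, relaxed molecules of the two sides at ωB97M-V/def2-TZVP//B3LYP-D3(BJ)/def2-SVP in the gas phase: the methylseleno member, -69.9 kcal/mol; the nitro member, -68.4 kcal/mol, and the cyanomethyl member, -68.1 kcal/mol, and the methyl member, -67.8 kcal/mol, about the same; the methoxy member, -63.4 kcal/mol. Does the reaction energy go along with the barrier here?

Among the five members, in four of the six pairs that differ in both, the lower barrier in electronic energy above the separated molecules at ωB97M-V/def2-TZVP//B3LYP-D3(BJ)/def2-SVP in the gas phase goes with the lower reaction energy between the separate, relaxed molecules of the two sides, in the other two with the higher: the two do not go one way together; in three further pairs the barrier differs though the reaction energy does not.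

Now the length of C3-C9. In rising order of the length of C3-C9 at the transition state: the methoxy member, 2.23 Å, and the methylseleno member, 2.26 Å, about the same; the cyanomethyl member, 2.30 Å, and the methyl member, 2.30 Å, and the nitro member, 2.32 Å, about the same. Does the C3-C9 distance go along with the barrier?

Among the five members, in every pair that differs in both, the lower barrier in electronic energy above the separated molecules at ωB97M-V/def2-TZVP//B3LYP-D3(BJ)/def2-SVP in the gas phase goes with the longer C3-C9 distance at the transition state; in four further pairs the barrier differs though that distance does not.

The other new bond is N6-C1. In rising order of the length of N6-C1 at the transition state: the nitro member, 2.31 Å; the cyanomethyl member, 2.42 Å, and the methoxy member, 2.42 Å, about the same; the methylseleno member, 2.46 Å, and the methyl member, 2.47 Å, about the same. Does the N6-C1 distance go along with the barrier?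

Among the five members, in six of the eight pairs that differ in both, the lower barrier in electronic energy above the separated molecules at ωB97M-V/def2-TZVP//B3LYP-D3(BJ)/def2-SVP in the gas phase goes with the shorter N6-C1 distance at the transition state, in the other two with the longer; in one further pair the barrier differs though that distance does not.

Bond orders come next. Bond orders are Wiberg bond orders in the IAO basis, at B3LYP-D3(BJ)/def2-SVP. The transition state is early in all five members. Two members can stand for the series here, each with its two new bonds. C3-C9 stands at 30% of its change in bond order at the transition state of the methoxy member, and N6-C1 stands at 22% of its change in bond order. C3-C9 stands at 23% of its change in bond order at the transition state of the nitro member, and N6-C1 stands at 24% of its change in bond order. At the transition state of the nitro member, N6-C1 and C3-C9 are about equally far along.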